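Question: which bonds change in `COC(OC)[C:7]1=[C:5](Cl)[CH2:3][S:1](=O)(=O)[CH2:8]1>>COC(OC)[C:7]([C:5](Cl)=[CH2:3])=[CH2:8].O=[S:1]=O`, and how high is the barrier to this loss of sulfur dioxide?

C3-S1 breaks, C8-S1 breaks, C3-C5 rises to a double bond, C7-C8 rises to a double bond, and C5-C7 drops to a single bond. Every carbon-carbon link of the product already stands in the reactant, and no pair of unbonded atoms becomes bonded.

The reactant is a five-membered ring of S1, C3, C5, C7 and C8. S1 is a sulfone sulfur: it carries two oxygens by double bonds, and its two ring bonds go to the methylene carbons C3 and C8. The one carbon-carbon double bond of the ring lies between C5 and C7. C5 bears a chlorine atom and C7 bears the dimethoxymethyl group. So the ring is unsymmetrical as drawn: C3 stands next to the carbon with the chlorine, C8 next to the carbon with the dimethoxymethyl group, and C3-S1 and C8-S1 are two different bonds.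

Now the product side. S1 leaves with both its oxygens as sulfur dioxide, in which sulfur has no carbon neighbour. C3, C5, C7 and C8 remain as one open chain, a diene with C3 and C8 as its terminal methylene carbons. The chlorine stays on C5 and the dimethoxymethyl group stays on C7. One molecule gives two, and the ring is gone.

The electron count of the drawn structures is simple: three pairs are reorganised, those of C3-S1, C8-S1 and the second bond of C5-C7. Two of them end up as the second bonds of C3-C5 and C7-C8, and one stays on S1 as a lone pair.

The reaction is treated as a single step: one saddle point separates the reactant from the two products. What remains of the question is the height of the barrier at that saddle point.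

No structure was relaxed in a solvent: each number there rests on single points at the gas-phase geometries and is set against the gas phase; energies are electronic, at B3LYP-D3(BJ)/def2-SVP, the barrier counted from the minimum at the reactant end of the path; 0.5 kcal/mol or less counts as about the same. The calculation gives a barrier of 20.6 kcal/mol in the gas phase. The conductor-like model raises the barrier by 1.2 kcal/mol in acetonitrile and raises it by 0.8 kcal/mol in toluene. SMD raises the barrier by 1.5 kcal/mol in acetonitrile and raises it by 0.9 kcal/mol in toluene. The conductor-like model and SMD lie within 0.5 kcal/mol of each other in the barrier, for each solvent. By charge is meant the IAO charge. The labelled atoms are S1 and the carbons C3, C5, C7 and C8: at them C3-S1 breaks, C8-S1 breaks, C3-C5 rises to a double bond, C7-C8 rises to a double bond, and C5-C7 drops to a single bond. At the transition state the labelled atoms bear 0.64 e less charge, signs aside, than at the reactant end of the path. Of every 100 steps computed alike whose labelled atoms bear over 0.10 e less charge, signs aside, at the transition state, acetonitrile in the conductor-like model lowers the barrier in 31, leaves it about the same in 36 and raises it in 33: this step is one of the 33 with the higher barrier; in SMD acetonitrile raises this step's barrier. This step's gas-phase barrier is better taken from ωB97M-V/def2-TZVP, which on the same geometries gives 34.7 kcal/mol.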